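Good morning; here is today's reaction: `C[CH:4]([CH:2]=[CH2:5])[CH:3](NN)[CH3:1]>>C/[CH:4]=[CH:2]\[CH3:5].NN[CH:3]=[CH2:1]`. The forecaster thought at once of a fragmentation in one cyclic event. What can you read off the drawing before any calculation? C4 carries the vinyl group, whose double bond runs from C2 to C5. Its neighbour C3 carries the hydrazine group and the methyl carbon C1. Now follow the bonds. C4-C3 breaks, H1-C1 breaks and C5-H1 forms. Meanwhile C3-C1 rises to a double bond, C2-C4 rises to a double bond and C5-C2 drops to a single bond. C1, H1, C5, C2, C4 and C3 are the reacting atoms, and they form a ring of six atoms.

How high should such a step be? The forecaster reasoned that it would be thermally demanding, because a carbon-carbon bond and a carbon-hydrogen bond must go before the new bonds are complete. The forecaster expected the nitrogen lone pair on C3 to help, since it should conjugate with the growing C3-C1 double bond. The disubstituted alkene should also lower the product end, and that should lower the saddle too. The forecaster concluded that the barrier would sit somewhat under that of the parent hydrocarbon.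

And what should the saddle look like? The forecaster pictured a fairly synchronous arrangement, with H1 roughly midway between C1 and C5 and with C4-C3 plainly stretched. The whole arrangement should stand central between the two ends of the path.

Now let us turn to the calculation. Before any energy enters, you need one convention: energies are given in electronic energy at ωB97M-V/def2-TZVP//B3LYP-D3(BJ)/def2-SVP in the gas phase, unless something else is named, and a barrier is counted from the minimum at the reactant end of the path. How high is the climb? The calculation gives a barrier in electronic energy above the minimum at the reactant end of the path at ωB97M-V/def2-TZVP//B3LYP-D3(BJ)/def2-SVP in the gas phase that comes to 56.1 kcal/mol. The blind forecast of 50.0 kcal/mol for the barrier in electronic energy above the minimum at the reactant end of the path at ωB97M-V/def2-TZVP//B3LYP-D3(BJ)/def2-SVP in the gas phase lies 6.1 kcal/mol under the calculated value. What about the balance of the whole step? Here you have a reaction energy of 12.1 kcal/mol in electronic energy between the minima at the two ends of the path at ωB97M-V/def2-TZVP//B3LYP-D3(BJ)/def2-SVP in the gas phase.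

Next comes the geometry, beginning with the moving hydrogen. For the new bond to H1 the optimised structures have C5-H1 measuring 1.10 Å at the product end of the path and C5-H1 measuring 1.51 Å at the transition state. The forecast of 1.45 Å for C5-H1 is 0.06 Å shorter than the calculated value and counts as a hit. For the old bond to H1 the values are H1-C1 measuring 1.10 Å at the reactant end of the path and H1-C1 measuring 1.32 Å at the transition state. H1-C1 at the transition state, 1.32 Å, is shorter than C5-H1, 1.51 Å. What about the link between the two fragments? Here the computed values are C4-C3 measuring 1.57 Å at the reactant end of the path and C4-C3 measuring 2.46 Å at the transition state. The forecast of 2.15 Å for C4-C3 is 0.31 Å shorter than the calculated value.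

Which atoms move in the motion across the barrier? That motion comes with a single imaginary frequency of 1133i cm-1. Of the stretching of the three forming and breaking bonds in the imaginary mode, C5-H1 makes up 50%. Of the stretching of the three forming and breaking bonds in the imaginary mode, H1-C1 makes up 49%. Of the stretching of the three forming and breaking bonds in the imaginary mode, C4-C3 makes up 1%.

How far has each bond come? For that question, the charges are IAO charges and the bond orders are of Wiberg's kind, in the IAO basis, at B3LYP-D3(BJ)/def2-SVP. The three bonds being made and broken stand at C5-H1 with a bond order of 0.37 at the transition state, H1-C1 with a bond order of 0.54 and C4-C3 with a bond order of 0.27. The bond order of C4-C3 at the transition state, 0.27, is smaller than that of H1-C1, 0.54. The carbon chain around them has C3-C1 with a bond order of 1.32 at the transition state, C2-C4 with a bond order of 1.55 and C5-C2 with a bond order of 1.35.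

What do the charges do at the atoms that pass the hydrogen along? H1 carries 0.12 e on H1 at the reactant end of the path and 0.15 e on H1 at the transition state. C1 carries -0.39 e on C1 at the reactant end of the path and -0.41 e on C1 at the transition state. C5 carries -0.30 e on C5 at the reactant end of the path and -0.40 e on C5 at the transition state.

Now put the bond orders on a common scale, as a share of the way travelled. C5-H1 has covered 39% of the way to its product bond order. H1-C1 has covered 43% of the way to its product bond order. C4-C3 has covered 71% of the way to its product bond order. The three forming and breaking bonds have made 51% of their change in bond order on average. Alongside that stands a synchronicity of 0.80 at the transition state. With C4-C3 well ahead of both bonds to H1, the saddle is less synchronous than the forecaster pictured. As for the look of the saddle as a whole, the blind forecast that the transition state would be central holds: the saddle point is central.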